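Which bonds have to be made and which broken in `C[C:9]([CH:6]=[CH2:5])=[CH2:1].C1CC1[CH:2]=[O:3]>>C[C:9]1=[CH:6][CH2:5][O:3][C@H:2](C2CC2)[CH2:1]1`? As drawn, from left to right, this step is a hetero-Diels-Alder reaction of a diene with a heterodienophile. Two bonds form: C1-C2 and C5-O3. And what breaks? No bond breaks outright. Instead, C1-C9 drops to a single bond, C6-C5 drops to a single bond, and C2-O3 drops to a single bond, while C9-C6 rises to a double bond.

Now take the partners in turn. The diene, `[CH2:5]=[CH:6][C:9](=[CH2:1])C`, is a chain of four carbons, C1, C9, C6 and C5, with the double bonds C1-C9 and C6-C5 joined by the single bond C9-C6. Its one substituent is a methyl group on C9. C6 carries a hydrogen, and C1 and C5 are methylene ends. The heterodienophile, `[O:3]=[CH:2]C1CC1`, is an aldehyde: C2 carries a hydrogen and a cyclopropyl group, and O3 is the oxygen doubly bonded to it.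

Which end meets which? C1, the methylene end beside the methyl-bearing C9, meets the carbon C2, and C5, the methylene end beside C6, meets O3. Does the cyclopropyl group take part? None of its bonds changes in this step, and it stays on C2. At the transition state, which is endo, the reacting atoms C1, C2, O3, C5, C6 and C9 form a ring of six atoms.

What is new in the product, `C[C:9]1=[CH:6][CH2:5][O:3][C@H:2](C2CC2)[CH2:1]1`? It has a six-membered ring containing one oxygen, closed by C1-C2 and C5-O3. C9 still bears its methyl group and now has its double bond to C6. C2 now bears O3, C1, a hydrogen and the cyclopropyl group, and it is a stereocentre, drawn as one enantiomer.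

Barriers from the separated molecules, in electronic energy, in the gas phase, on geometries optimised at B3LYP-D3(BJ)/def2-SVP. +4.7 kcal/mol: by so much this step's barrier moves from B3LYP-D3(BJ)/def2-SVP, 23.2 kcal/mol, to ωB97M-V/def2-TZVP, 27.9 kcal/mol. Eight of ten of the 638 steps of its class computed alike show a move between +1.3 kcal/mol and +9.4 kcal/mol, with a median of +5.2 kcal/mol: this step lies inside that span. In eight of ten or more of these steps the class's median, added to the barrier at B3LYP-D3(BJ)/def2-SVP, gave the barrier at ωB97M-V/def2-TZVP to within 4.2 kcal/mol: on a next step of the class computed alike allow for that much. This step's own sum, 28.4 kcal/mol, misses its barrier at ωB97M-V/def2-TZVP by 0.5 kcal/mol: within the allowance.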